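How does this reaction run from one side to the other: `CC(C)(C)[C:3](/[CH:8]=[CH:6]\[CH:5]=[CH:7]\C)=[C:1]=O>>CC(C)(C)[C:3]1=[CH:8][CH:6]=[CH:5][C@H:7](C)[C:1]1=O`?

Let us begin with what the drawing shows. On the left, C1 is the central carbon of a ketene: it carries the oxygen and is double-bonded to C3. Next to it, C3 bears the tert-butyl group and the open chain. That chain runs through C8, C6 and C5, each with one hydrogen, to C7, which carries a methyl group and one hydrogen. So the two ends of the reacting system are C1, with the oxygen on it, and C7, with the methyl group on it. On the right, the atoms C1, C3, C8, C6, C5 and C7 stand in one ring. The drawn product is a ring of six atoms with a ketone group.

As drawn, from left to right, this step is a six-electron ring closure of a dienylketene to a cyclohexa-2,4-dienone.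

A word on bond orders for later: the bond orders are of Wiberg's kind, in the IAO basis and the charges are IAO charges.

Now compare the two sides bond by bond. C1-C7 is the new bond, and it closes the ring. C3-C8 rises to a double bond, and C6-C5 rises to a double bond. C1-C3 drops to a single bond, C8-C6 drops to a single bond, and C5-C7 drops to a single bond. The oxygen stays on C1, the tert-butyl group stays on C3 and the methyl group stays on C7.

Two conventions come in here. Unless something else is named, an energy here is an electronic energy at B3LYP-D3(BJ)/def2-SVP in the gas phase, and a barrier is counted from the minimum at the reactant end of the path.

Where does the transition state lie? The transition state lies at 47% of the stretch of the path in which the bonds change. How far has the bond change come there? Judged by how far the bond change has come at the transition state, 30% (under 40% early, over 60% late), the transition state is early; the per cent of the stretch says where it lies on the way, which is another measure. How high is it? This step has a barrier in electronic energy above the minimum at the reactant end of the path at B3LYP-D3(BJ)/def2-SVP in the gas phase that comes to 6.8 kcal/mol. Beside it stands a barrier in electronic energy above the minimum at the reactant end of the path at ωB97M-V/def2-TZVP//B3LYP-D3(BJ)/def2-SVP in the gas phase that comes to 10.9 kcal/mol. Along the path the bonds change in one stage.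

Now look at the atoms of the new bond, C1 and C7. At 52% of the stretch of the path in which the bonds change the electronic energy at B3LYP-D3(BJ)/def2-SVP in the gas phase is 6.6 kcal/mol above the minimum at the reactant end of the path, with C1-C7 at 2.14 Å (bond order 0.36). Where does C1-C7 reach the middle of its change? C1-C7 reaches half of its change at 59% of the stretch of the path in which the bonds change. Stay with C1-C7 for the next point. At 95% of the stretch of the path in which the bonds change the electronic energy at B3LYP-D3(BJ)/def2-SVP in the gas phase is 14.0 kcal/mol below the minimum at the reactant end of the path, with C1-C7 at 1.65 Å (bond order 0.89).

The point at 95% of that stretch is not the path's end: its energy stands 15.3 kcal/mol above the minimum at the product end of the path. The calculation finds a reaction energy of -29.3 kcal/mol in electronic energy between the minima at the two ends of the path at B3LYP-D3(BJ)/def2-SVP in the gas phase.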